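`C[SiH:1](C)[CH2:9][C:4](c1ccc(Br)cc1)=[O:7]`

Let us start with what we can read off the left-hand structure. Si1 carries two methyl groups and a hydrogen, and its fourth bond goes to the methylene carbon C9. C9 is joined to the carbonyl carbon C4. C4 holds the carbonyl oxygen O7 and a phenyl ring, and that ring has a bromine para to C4. We now write out the whole step: `C[SiH:1](C)[CH2:9][C:4](c1ccc(Br)cc1)=[O:7]>>C[SiH:1](C)[O:7][C:4](c1ccc(Br)cc1)=[CH2:9]`. Let us compare the two sides atom by atom. On the right, Si1 sits on O7, and C9 is a methylene end joined to C4 by a double bond. The ring and its bromine are unchanged. So Si1-O7 forms and Si1-C9 breaks. C9-C4 rises to a double bond, and C4-O7 drops to a single bond.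

The step drawn here, read from left to right, is a 1,3-shift of a silyl group from carbon to oxygen.

How high and how far downhill should this go? From the structures one would expect the step to run downhill. The forecaster reasoned that a silicon-oxygen bond would be considerably stronger than a silicon-carbon bond. The forecaster argued that trading the carbon-oxygen pi bond for a carbon-carbon pi bond would cost back part of that gain. Conjugation of the new double bond with the ring should also help the product. For the climb, the forecaster pictured silicon reaching oxygen from within a tight cycle. It thought silicon could accommodate a hypervalent geometry; it still expected the tight cycle to make the climb costly with no catalyst present.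

Now we need a convention for our energies. Unless something else is named, an energy here is an electronic energy at ωB97M-V/def2-TZVP on geometries from B3LYP-D3(BJ)/def2-SVP in the gas phase, and a barrier is counted from the reactant at its lowest located minimum. For the saddle point of this shift, the calculation arrives at a barrier in electronic energy above the reactant at its lowest located minimum at ωB97M-V/def2-TZVP//B3LYP-D3(BJ)/def2-SVP in the gas phase that comes to 29.7 kcal/mol. The blind forecast of 32.0 kcal/mol for the barrier in electronic energy above the reactant at its lowest located minimum at ωB97M-V/def2-TZVP//B3LYP-D3(BJ)/def2-SVP in the gas phase was 2.3 kcal/mol too high.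

Where do we start the count? The other starting point on our board carries a barrier in electronic energy above the minimum at the reactant end of the path at ωB97M-V/def2-TZVP//B3LYP-D3(BJ)/def2-SVP in the gas phase that comes to 29.7 kcal/mol.

Next we keep the structures fixed and change the method. The barrier in electronic energy above the reactant at its lowest located minimum in the gas phase, always with the saddle point and the minima on both sides as optimised at B3LYP-D3(BJ)/def2-SVP, comes to 33.3 kcal/mol at B3LYP-D3(BJ)/def2-SVP, 30.1 kcal/mol at PBE0-D3(BJ)/def2-TZVP, 35.1 kcal/mol at ωB97X-D/def2-SVP and 29.7 kcal/mol at ωB97M-V/def2-TZVP. Let us draw arrows from the method that supplied the geometries. Going from B3LYP-D3(BJ)/def2-SVP to PBE0-D3(BJ)/def2-TZVP//B3LYP-D3(BJ)/def2-SVP, in electronic energy in the gas phase, lowers the barrier, counted from the reactant at its lowest located minimum, by 3.2 kcal/mol. Going from B3LYP-D3(BJ)/def2-SVP to ωB97X-D/def2-SVP//B3LYP-D3(BJ)/def2-SVP, in electronic energy in the gas phase, raises the barrier, counted from the reactant at its lowest located minimum, by 1.8 kcal/mol.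

Finally we look at where the step leads. The two ends of the path show a reaction energy of -7.7 kcal/mol in electronic energy between the minima at the two ends of the path at ωB97M-V/def2-TZVP//B3LYP-D3(BJ)/def2-SVP in the gas phase. The geometry's own method yields a reaction energy of -5.4 kcal/mol in electronic energy between the minima at the two ends of the path at B3LYP-D3(BJ)/def2-SVP in the gas phase. We also have a reaction energy of -8.5 kcal/mol in electronic energy between the separate, relaxed molecules of the two sides at ωB97M-V/def2-TZVP//B3LYP-D3(BJ)/def2-SVP in the gas phase. The blind forecast of -11.0 kcal/mol for the reaction energy in electronic energy between the separate, relaxed molecules of the two sides at ωB97M-V/def2-TZVP//B3LYP-D3(BJ)/def2-SVP in the gas phase was 2.5 kcal/mol too low.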